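The bonds to make and break in `C1O[C@@H]2[C@H]1[O:1][CH2:8]2>>C1O[C@@H]2[C@H]1[O+:1]=[C-:8]2.[H][H]`: H8a-H8b to make, C8-H8a and C8-H8b to break. In this step, as in every member of its class, a hydrogen-hydrogen bond forms, two carbon-hydrogen bonds break and a carbon-oxygen single bond becomes a double bond; the members are steps that start from one molecule, all from two public data sets and recomputed here. The sorting looks at the changing bonds and at which of them share an atom, at nothing beyond in the molecule; the members hold up to 8 non-hydrogen atoms.

Reactant, for my own later reference: `C1O[C@H]2[CH2:8][O:1][C@@H]12` is a saturated bicyclic skeleton of six ring atoms, four carbons and two oxygens. Two four-membered rings share one carbon-carbon bond, and each ring holds one oxygen. C8 and O1 are neighbours in one of these rings. C8 is a methylene carbon carrying H8a and H8b, and its two ring bonds go to O1 and to one of the shared carbons. O1 links C8 to the other shared carbon. Each shared carbon bears one hydrogen and one oxygen. The other ring is made up of the two shared carbons, a second oxygen and a second methylene carbon, none of them labelled. At the saddle point C8, H8a and H8b form a three-membered ring, with O1 outside it. One product is a hydrogen molecule, `[H][H]`, built from H8a and H8b. New in the other product, `[C-:8]1=[O+:1][C@H]2CO[C@@H]12`: C8 bears no hydrogen and is drawn with a formal negative charge, and C8-O1 rises to a double bond, with a formal positive charge drawn on O1.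

The two barriers are taken from the minimum at the reactant end of the path; one level serves throughout, B3LYP-D3(BJ)/def2-SVP, for geometries and harmonic frequencies too; free energies are for an ideal gas at 1 atm, 298.15 K; in this class one molecule passes through the saddle point. To reach a free energy of activation the electronic barrier is corrected for zero-point energy, for thermal enthalpy and, through minus the temperature times its change, for entropy. This step's barrier is 91.2 kcal/mol in electronic energy and 84.2 kcal/mol in free energy: a correction of -7.0 kcal/mol. -0.6 kcal/mol is the entropy term by itself: translation and nearly all rotation of the single molecule carry through to the saddle point unchanged. Among 64 steps of this class the correction runs from -7.2 kcal/mol to -6.1 kcal/mol in four cases of five, with -6.5 kcal/mol as its median; the step told here lies inside that range. To estimate a further step of this class, take 6.5 kcal/mol off its electronic barrier and expect to be within 0.7 kcal/mol, as for at least four in five counted steps. Here: 91.2 kcal/mol less 6.5 kcal/mol leaves 84.7 kcal/mol, against 84.2 kcal/mol computed: 0.5 kcal/mol apart, inside the margin.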